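`C[C:2](=[O:8])[N:1](Cc1ccccc1)[SiH3:6]`

N1 carries a benzyl group and a silyl group, and its neighbour C2 carries a methyl group and the oxygen O8. Si6 is the silicon of that silyl group, and its other three substituents are hydrogens. The step as drawn is `C[C:2](=[O:8])[N:1](Cc1ccccc1)[SiH3:6]>>C/[C:2]([O:8][SiH3:6])=[N:1]\Cc1ccccc1`. On the left Si6 is bonded to N1 and O8 is a carbonyl oxygen; on the right Si6 is bonded to O8, and N1 is left with its benzyl group and C2. So Si6-O8 forms and Si6-N1 breaks. In the same step N1-C2 rises to a double bond and C2-O8 drops to a single bond. The benzyl group on N1 and the methyl group on C2 stay in place in both structures. As drawn, from left to right, this step is a 1,3-shift of a silyl group from nitrogen to oxygen.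

The forecaster reasoned that Si6 would readily accept a fifth contact. The hydrogens on Si6 should leave it open to such a contact. The forecaster reasoned that the lone pair of O8 would reach Si6 while Si6-N1 still stood, and it expected Si6-O8 to change before Si6-N1. The forecaster pictured Si6 moving from N1 to O8 in a single continuous stage through one saddle point, with no intermediate. The cyclic arrangement of N1, C2, O8 and Si6 was thought to keep the barrier above that of a simple conformational change. The forecaster argued that hypervalent silicon would make the step far cheaper than a bond homolysis. The forecaster judged that the amide and imidate ends should be of comparable stability, and it expected the transition state to lie near the middle of the path.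

For the energies that follow, barriers are counted from the minimum at the reactant end of the path; unless something else is named they are given in electronic energy, in the gas phase, at B3LYP-D3(BJ)/def2-SVP. For the bonds, bond orders are Wiberg bond orders in the IAO basis.

Where does the transition state lie? The transition state comes at 47% of the stretch of the path in which the bonds change. The blind forecast that the transition state would be central holds: judged by how far the bond changes have come at the transition state, 54% on average (under 40% early, over 60% late), the transition state is central; the per cent of the stretch says where it lies on the way, which is another measure.

How high is that point? The calculation assigns the step a barrier of 11.6 kcal/mol in electronic energy above the minimum at the reactant end of the path at ωB97M-V/def2-TZVP//B3LYP-D3(BJ)/def2-SVP in the gas phase. Beside it stands a barrier of 14.1 kcal/mol in electronic energy above the minimum at the reactant end of the path at B3LYP-D3(BJ)/def2-SVP in the gas phase. The blind forecast of 24.0 kcal/mol for the barrier in electronic energy above the minimum at the reactant end of the path at B3LYP-D3(BJ)/def2-SVP in the gas phase lies 9.9 kcal/mol over the calculated value.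

Do Si6-O8 and Si6-N1 change together or one after the other? Si6-O8 reaches half of its change at 40% of the stretch of the path in which the bonds change, and Si6-N1 reaches half of its change at 49% of that stretch. The blind forecast that Si6-O8 would change before Si6-N1 along the path has the numbers leaning in its favour: they put Si6-O8 ahead, though not by enough on every measure for a firm call.

Si6 is the atom to watch, with its bonds to O8 and N1: at 50% of the stretch of the path in which the bonds change the electronic energy at B3LYP-D3(BJ)/def2-SVP in the gas phase is 14.0 kcal/mol above the minimum at the reactant end of the path, with Si6-O8 at 1.90 Å (bond order 0.49), Si6-N1 at 2.04 Å (0.44). The same two bonds appear once more: at 99% of that stretch the energy is 7.6 kcal/mol, with Si6-O8 at 1.74 Å (bond order 0.70), Si6-N1 at 2.53 Å (0.14). For the whole step the calculation gives a reaction energy in electronic energy between the minima at the two ends of the path at B3LYP-D3(BJ)/def2-SVP in the gas phase that comes to 6.8 kcal/mol. At this level the imidate end lies further above the amide end than the forecaster's guess of comparable stability suggested. The blind forecast that the path would run in one stage holds: the path has a single stage.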